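`Cl[c:9]1o[cH:6][cH:1][cH:7]1.NC(=O)[CH:8]=[CH2:2]`

Bonds for this step: C9-C8 forms and C6-C2 forms. Inside the furan, C9-C7 drops to a single bond, C1-C6 drops to a single bond, and C7-C1 rises to a double bond. In the alkene partner, C8-C2 drops to a single bond. The diene is `Cl[c:9]1[cH:7][cH:1][cH:6]o1`, with the chlorine on C9, and the alkene is `[CH2:2]=[CH:8]C(N)=O`, with the amide group on C8. The product is `NC(=O)[C@H:8]1[CH2:2][C@@H:6]2[CH:1]=[CH:7][C@@:9]1(Cl)O2`, an oxygen-bridged bicycle in which C9 carries chlorine, the ring oxygen, C7 and C8. At the transition state the reacting atoms form a ring of six atoms, the approach is exo, and the diene is s-cis.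

Questions to myself. How high is the saddle point above the two separate molecules? And how does that height change when the same saddle point is quoted in another kind of energy?

Convention, to be read carefully: what follows is electronic energy at ωB97M-V/def2-TZVP on geometries from B3LYP-D3(BJ)/def2-SVP in the gas phase wherever nothing else is named, with each barrier counted from the separated molecules.

Bare number to begin with: the saddle point comes out as a 19.4 kcal/mol barrier in electronic energy above the separated molecules at ωB97M-V/def2-TZVP//B3LYP-D3(BJ)/def2-SVP in the gas phase.

Now the ladder of energy kinds, one rung per line. For the vibrational ground level, going from electronic energy to electronic energy with zero-point energy at B3LYP-D3(BJ)/def2-SVP in the gas phase raises the barrier, counted from the separated molecules, by 1.5 kcal/mol. That leaves a 20.9 kcal/mol barrier in electronic energy with zero-point energy above the separated molecules at ωB97M-V/def2-TZVP//B3LYP-D3(BJ)/def2-SVP in the gas phase.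

Reminder: the enthalpy of activation is the enthalpy difference between the transition state and the reactants, meaning the electronic energy gap plus zero-point and thermal corrections at the chosen temperature.

For this rung, going from electronic energy to enthalpy at B3LYP-D3(BJ)/def2-SVP in the gas phase moves the barrier, counted from the separated molecules, by 0.7 kcal/mol, which counts as about the same. The calculation gives a 20.1 kcal/mol barrier in enthalpy above the separated molecules at ωB97M-V/def2-TZVP//B3LYP-D3(BJ)/def2-SVP in the gas phase.

Free energy is the next rung, and here going from electronic energy to free energy (harmonic, 1 atm) at B3LYP-D3(BJ)/def2-SVP in the gas phase raises the barrier, counted from the separated molecules, by 15.0 kcal/mol. The resulting value is a 34.4 kcal/mol barrier in free energy (harmonic, 1 atm) above the separated molecules at ωB97M-V/def2-TZVP//B3LYP-D3(BJ)/def2-SVP in the gas phase.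

What does the treatment of the low modes do to it? With that correction the same saddle point stands at a 34.7 kcal/mol barrier in free energy (low modes after Grimme, 1 atm) above the separated molecules at ωB97M-V/def2-TZVP//B3LYP-D3(BJ)/def2-SVP in the gas phase.

Last rung is the standard state. Keeping the harmonic treatment, I find a 32.5 kcal/mol barrier in free energy (harmonic, 1 M) above the separated molecules at ωB97M-V/def2-TZVP//B3LYP-D3(BJ)/def2-SVP in the gas phase. With both changes applied, the number to quote is a 32.8 kcal/mol barrier in free energy (low modes after Grimme, 1 M) above the separated molecules at ωB97M-V/def2-TZVP//B3LYP-D3(BJ)/def2-SVP in the gas phase.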